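`C/C=C(/N)O[C-:6]=[NH2+:7].[CH4:5]`

Problem. Methane adds to the carbon C6 of an amino-substituted, oxygen-bound carbene: `C/C=C(/N)O[C-:6]=[NH2+:7].[CH4:5]>>C/C=C(/N)O[CH:6]([NH2:7])[CH3:5]`. How high is the barrier, and where between reactants and product does the transition state stand? On the convention wanted: the level is B3LYP-D3/TZVP in the gas phase and the energies are given in electronic energy, unless something else is named; a barrier is counted from the separate reactants, each as the data set optimised it on its own. The energies are the RGD1 data set's own, at B3LYP-D3/TZVP; the set assigned the saddle point to this reaction with a trained classifier and reports no path followed from it at a DFT level; bond orders and charges are ours, at B3LYP-D3(BJ)/def2-SVP on the data set's geometries.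

Solution. Read the drawn structures to begin with. In the reactant, C6 carries a formal negative charge, is bound to the ether oxygen and is drawn with a double bond to N7, which carries the formal positive charge. The other reactant is methane, with H5 on C5. In the product, C6 has four single bonds: to oxygen, to N7, to the former H5 and to the methyl carbon C5. So C6-H5 forms, C6-C5 forms, and C5-H5 breaks. The propenyl part of the molecule is drawn the same on both sides and takes no part. The three reacting atoms C6, C5 and H5 make a ring of three at the saddle point, so one carbon atom has inserted into a bond of methane.

That leaves several questions open. What do the distances in the three-membered ring look like? The calculation gives lengths of 1.15 Å for C6-H5 and 2.36 Å for C6-C5 and 1.64 Å for C5-H5 at the transition state.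

How far has each of the three bonds come? A word on the measures used: charges are IAO charges and bond orders are Wiberg bond orders in the IAO basis, at B3LYP-D3(BJ)/def2-SVP on the data set's geometries. For the two new bonds the calculation finds that C6-H5 has made 78% of its change in bond order at the transition state, and C6-C5 has made 53% of its change in bond order. For the bond of methane, C5-H5 has made 79% of its change in bond order. Are the two new bonds alike at the saddle point? The calculation says that the bond order of C6-C5 at the transition state, 0.53, is smaller than that of C6-H5, 0.73. The carbon-nitrogen link of the carbene shows a C6-N7 bond order of 1.29 at the transition state.

Where does the methyl carbon stand in charge while it holds neither partner as drawn? The calculation puts -0.61 e on C5, beside 0.20 e on H5.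

What kind of transition state is this overall? The calculation finds that the three forming and breaking bonds have made 70% of their change in bond order on average, and this is a late transition state.

How high is the climb? The calculation gives a barrier of 40.9 kcal/mol in electronic energy at B3LYP-D3/TZVP in the gas phase (above the separate reactants, each as the data set optimised it on its own). What does the product side look like in energy? The calculation gives a reaction energy of -40.8 kcal/mol in electronic energy at B3LYP-D3/TZVP in the gas phase (between the molecules of the two sides, each as the data set optimised it on its own). And the way back, loss of methane from the product? For that the calculation gives an 81.7 kcal/mol reverse barrier in electronic energy at B3LYP-D3/TZVP in the gas phase (above the product as the data set optimised it on its own).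

In short: a barrier of 40.9 kcal/mol in electronic energy at B3LYP-D3/TZVP in the gas phase (above the separate reactants, each as the data set optimised it on its own); a late transition state.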